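Let us put the two alkenes side by side on the board. In `[CH2:7]=[C:5](C)C`, C5 carries two methyl groups and C7 is a plain methylene end. In `[CH2:7]=[C:5](C)S(C)(=O)=O`, one of those methyl groups has been swapped for a methylsulfonyl group, and C7 stays as it was. The partner in both cases is `[O:3]=[C:1]([O:9][OH:4])C(F)(F)F`. Reading the drawn reaction, we see that C7-O4 and C5-O4 form, O4-O9 breaks, O4-H4 breaks and H4-O3 forms. The change sits directly on C5, an atom that gains a bond.

What would someone make of this from the structures alone? The forecaster reasoned that the alkene would donate its pi electrons into the weak oxygen-oxygen bond. It reasoned that the barrier should depend on the electron richness of the double bond. The forecaster expected the sulfonyl group to pull density out of the pi system and to reduce the nucleophilicity of C5 and C7. It expected the loss of one methyl group to add to this. The forecaster concluded that the methyl member would have the lower barrier and guessed a size for the gap between the two.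

Energies are given in electronic energy at ωB97M-V/def2-TZVP//B3LYP-D3(BJ)/def2-SVP in the gas phase, unless something else is named, and a barrier is counted from the separated molecules. On the ordering of the pair, the blind forecast that the methyl member would have the lower barrier holds: the barrier in electronic energy above the separated molecules at ωB97M-V/def2-TZVP//B3LYP-D3(BJ)/def2-SVP in the gas phase for the methyl member, 14.7 kcal/mol, is lower than that for the methylsulfonyl member, 20.0 kcal/mol. The blind forecast of 6.0 kcal/mol for the gap by which the methyl member would lie below the other, both barriers taken in electronic energy above the separated molecules at ωB97M-V/def2-TZVP//B3LYP-D3(BJ)/def2-SVP in the gas phase, came out 0.7 kcal/mol too large, which counts as a hit. Reading across the pair, the barrier in electronic energy above the separated molecules at ωB97M-V/def2-TZVP//B3LYP-D3(BJ)/def2-SVP in the gas phase of the methylsulfonyl member lies 5.3 kcal/mol above that of the methyl member.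

Let us now look at the two transition states, and by bond order is meant the Wiberg bond order in the IAO basis, at B3LYP-D3(BJ)/def2-SVP. The transition state is early in both members. The varied group sits on C5. Our next question goes to C5-O4. For that bond, the share of its change in bond order that C5-O4 has made at the transition state of the methyl member, 22%, is smaller than that at the transition state of the methylsulfonyl member, 28%. Beside the O4-H4 bond, at the transition state of the methyl member, C5-O4 is further along than O4-H4, and C5-O4 is further along than O4-H4 at the transition state of the methylsulfonyl member.

We move to the other end of the alkene and to C7-O4. In the sulfonyl case, at the transition state of the methylsulfonyl member, C7-O4 and C5-O4 are about equally far along. Against the bonds of the migrating hydrogen, at the transition state of the methyl member, C7-O4 is further along than H4-O3, and at the transition state of the methylsulfonyl member, C7-O4 is further along than H4-O3.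

Now O4-O9, the bond that breaks. At the transition state of the methyl member, H4-O3 is less advanced than O4-O9, and O4-O9 is further along than H4-O3 at the transition state of the methylsulfonyl member.

Stepping back from the single bonds, the two members are about the same in the mean share of their change in bond order that the several forming and breaking bonds have made, the share of its change in bond order that C7-O4 has made, the share of its change in bond order that H4-O3 has made, the share of its change in bond order that O4-H4 has made, the share of its change in bond order that O4-O9 has made and the synchronicity, all at the transition state. Where the step ends, the reaction energy in electronic energy between the separate, relaxed molecules of the two sides at ωB97M-V/def2-TZVP//B3LYP-D3(BJ)/def2-SVP in the gas phase for the methylsulfonyl member, -53.1 kcal/mol, is higher than that for the methyl member, -54.4 kcal/mol. Going back to the barriers once again, the barrier in electronic energy above the separated molecules at B3LYP-D3(BJ)/def2-SVP in the gas phase for the methyl member, 4.7 kcal/mol, is lower than that for the methylsulfonyl member, 8.2 kcal/mol.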